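Good question, and the drawing is where we begin: `O=S(=O)(Nc1ncns1)c1cc(F)c([O:1][C@@H:9]2[O:2][CH2:5][CH2:8][NH:3][C@H:6]2[c:4]2cc(Cl)cc(Cl)c2)cc1F`. Start at the far end, with the aromatic thiadiazole ring. Its carbon holds a sulfonamide nitrogen, and the sulfonyl group leads to a benzene ring bearing a pair of fluorine atoms. From that benzene ring, the ether oxygen O1 takes us to C9, where the moving part begins. Follow the ring around as C9-C6-N3-C8-C5-O2, and O2 closes back onto C9. No bond forms or breaks: this is a morpholine ring moving out of its chair. C9 is the ring carbon with oxygen on each side: O1 outside the ring and O2 inside it. Its neighbour C6 sits between C9 and N3 and holds the dichlorophenyl group through C4. N3 carries H3, while C8 and C5 are plain methylene carbons linking nitrogen to oxygen. The origin of both geometries and energies is OrbMol v2 (a neural network potential). The drawing leaves several questions open, and we can take them in turn. Which way do O1, C4 and H3 point from the ring? In the chair, O1 on C9 is axial, C4 on C6 is axial and H3 on N3 is axial. Must a chair carrying such groups be the better of its kind? A chair with an axial group need not be the lower of the ring's two chairs. What shape does the ring reach at the end of this motion? A chair lies at the start and a twist-boat at the end. How much does the ring pucker along the way? The total pucker of the ring moves from 0.51 Å through 0.53 Å in the transition structure to 0.70 Å. Does the nitrogen change its shape during the motion? The angle sum at N3 goes from about 330° in the chair to 330° at the saddle point and to about 335° in the twist-boat. The potential mimics ωB97M-V with def2-TZVPD. Now we can turn to the energies of the path. The zero is the first minimum, in gas-phase electronic energy. Leaving the chair, the ring makes a climb of 7.7 kcal/mol to the saddle point. A single initial conformer stands behind the barrier. The second minimum sits 4.3 kcal/mol above the first. The twist-boat needs 3.4 kcal/mol for the reverse step. Other ways out of this chair, and the other chair, were not computed.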